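The exam question: for the step `CC1(O)O[C:6](C)(O)[C:7]1(C)[OH:4]>>CC(O)(O[CH:6](C)O)[C:7](C)=[O:4]`, what barrier do two kinds of calculation on one set of geometries give, where does this step stand among the steps of its class, and what allowance does a next step of that class call for? The bonds to be made and broken are these: C6-H4 forms, O4-H4 breaks, C6-C7 breaks, and C7-O4 rises to a double bond. Steps of two public data sets, computed anew, with the same pattern of forming, breaking and order-changing bonds between the same elements make up its class. The reactant `CC1(O)O[C:6](C)(O)[C:7]1(C)[OH:4]` is an oxetane, a saturated four-membered ring of three carbons and one oxygen. Each of the three ring carbons bears a methyl group and a hydroxyl group. The ring oxygen is bonded to C6 and to the unlabelled ring carbon, and C7 lies between C6 and that unlabelled carbon. O4 is the hydroxyl oxygen on C7, and H4 is the hydrogen on O4. C6 carries its methyl group, its own hydroxyl group and the ring oxygen, and as drawn it has no hydrogen. In the same step H4 passes from O4 to C6. At the saddle point the reacting atoms C6, C7, O4 and H4 form a ring of four atoms. The product `C[C:7](=[O:4])C(C)(O)O[CH:6](C)O` is an open chain, with the oxetane ring gone. C7 is now a ketone carbon: it bears O4 as carbonyl oxygen, its methyl group and the unlabelled carbon. C6 now bears the former H4 beside its methyl group, its hydroxyl group and the former ring oxygen, which links it as an ether oxygen to the unlabelled carbon. On geometries from B3LYP-D3(BJ)/def2-SVP throughout: electronic energies in the gas phase, with barriers from the minimum at the reactant end of the path. At B3LYP/def2-SVP this step's barrier is 76.6 kcal/mol, at B3LYP-D3(BJ)/def2-SVP 76.6 kcal/mol: a move by 0.0 kcal/mol. The 194 steps of its class computed alike show 0.0 kcal/mol in the median for that change, eight of ten between -0.4 kcal/mol and +0.4 kcal/mol: this step lies inside that span. Between B3LYP/def2-SVP and B3LYP-D3(BJ)/def2-SVP the class's median move is small, 0.0 kcal/mol: on a next step of this class computed alike it is the allowance that counts: 0.4 kcal/mol around the barrier at B3LYP/def2-SVP with the median added, as in eight of ten or more of these steps. For this step the sum is 76.6 kcal/mol and the barrier at B3LYP-D3(BJ)/def2-SVP 76.6 kcal/mol: 0.0 kcal/mol apart, within the allowance; with nothing added the two barriers lie 0.0 kcal/mol apart; this step is itself among the 194 steps counted.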